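Which bonds have to be made and broken in `O=[C:9]=[CH:7]Cl.c1ccc(CC[CH:6]=[O:2])cc1>>O=[C:9]1[C@H:7](Cl)[C@@H:6](CCc2ccccc2)[O:2]1`, and what does the calculation give for its barrier?

As drawn, from left to right, this step is a [2+2] cycloaddition of a ketene with a carbonyl compound to a beta-lactone.

Two bonds have to be made, C7-C6 and C9-O2, and C7-C9 and C6-O2 each drop to a single bond. As drawn, no bond breaks: each of the four reacting atoms keeps the neighbours it had and gains one.

Take the two molecules in turn. The ketene `O=[C:9]=[CH:7]Cl` is a chain of oxygen, C9 and C7, joined by two double bonds. C9 is bonded to that oxygen and to C7 and to nothing else. C7 carries one hydrogen and one chlorine. The aldehyde `[O:2]=[CH:6]CCc1ccccc1` has C6 as its carbonyl carbon and O2 as its carbonyl oxygen. C6 carries one hydrogen and a two-carbon chain that ends in a phenyl ring, and O2 is bonded to C6 alone. The chain and the phenyl ring appear unchanged on the right of the reaction.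

The labels tell us how the two molecules pair up: the chlorine-bearing carbon C7 meets the carbonyl carbon C6, and the ketene carbon C9 meets the carbonyl oxygen O2.

What is new in the product `O=[C:9]1[O:2][C@H:6](CCc2ccccc2)[C@H:7]1Cl` is a four-membered ring of three carbons and one oxygen. In that ring, C9 holds its outer oxygen by a double bond and now bears O2 as well. C7 and C6 are now stereocentres, each drawn with a defined configuration, and C7 still bears the chlorine, C6 the chain.

The geometries come from B3LYP-D3(BJ)/def2-SVP; the barriers, electronic energies in the gas phase, count from the separated molecules.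

+3.0 kcal/mol: by so much this step's barrier moves from B3LYP-D3(BJ)/def2-SVP, 10.4 kcal/mol, to B3LYP-D3(BJ)/def2-TZVP, 13.4 kcal/mol.

The 357 steps of its class computed alike show +3.0 kcal/mol in the median for that change, eight of ten between +2.2 kcal/mol and +4.1 kcal/mol: this step lies inside that span.

For a next step of this class computed alike: add the class's median to the barrier at B3LYP-D3(BJ)/def2-SVP and allow for 1.1 kcal/mol: so near the sum came to the barrier at B3LYP-D3(BJ)/def2-TZVP in eight of ten or more of these steps.

Tried on this step: 13.4 kcal/mol expected, 13.4 kcal/mol found at B3LYP-D3(BJ)/def2-TZVP: off by 0.0 kcal/mol, inside the allowance.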